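The reaction as drawn is `C/[C:1](c1ccc(Cl)cc1)=[S+:8]\[O-:2].FC(F)(F)[C:3]#[CH:7]>>C[C@@:1]1(c2ccc(Cl)cc2)[S:8][O:2][CH:7]=[C:3]1C(F)(F)F`. On the left, C1 carries a methyl group and a para-chlorophenyl group, and a double bond joins it to S8. S8 bears a formal positive charge and is bonded to O2, which bears a formal negative charge. The second molecule is a terminal alkyne: C3 carries a trifluoromethyl group, C7 carries one hydrogen, and a triple bond joins the two carbons.

On the right, the two molecules have become one ring of five atoms, with no formal charge left on it. Two bonds form: C1-C3 and O2-C7. C1 now holds four different groups: the methyl group, the chlorophenyl group, S8 and C3. The drawing gives this stereocentre one configuration. C3 keeps its trifluoromethyl group and C7 its hydrogen. The two ends of the alkyne differ in partner: the carbon with the trifluoromethyl group is bonded to C1, the carbon with the hydrogen to O2. S8 stays bonded to O2 and to C1 in the ring, so sulfur and oxygen stand next to each other. C1-S8 drops to a single bond, and C3-C7 is drawn double on the right, triple on the left.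

The step drawn here, read from left to right, is a 1,3-dipolar cycloaddition of a sulfine (a thiocarbonyl oxide) to an alkyne.

The path comes next. What follows is electronic energy at B3LYP-D3(BJ)/def2-SVP in the gas phase wherever nothing else is named, with each barrier counted from the complex of the two partners. By bond order is meant the Wiberg bond order in the IAO basis, by charge the IAO charge. The atoms to look at are the pairs C1 with C3 and O2 with C7. 3% into the stretch of the path in which the bonds change, the electronic energy at B3LYP-D3(BJ)/def2-SVP in the gas phase stands at 8.7 kcal/mol above the complex of the two partners; C1-C3 is 2.74 Å long (bond order 0.05), O2-C7 is 2.40 Å long (0.09).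

Where does the transition state lie? The transition state lies at 37% of the stretch of the path in which the bonds change.

How high does it stand? The climb comes out as a 16.3 kcal/mol barrier in electronic energy above the complex of the two partners at B3LYP-D3(BJ)/def2-SVP in the gas phase. Beside it stands a 23.6 kcal/mol barrier in electronic energy above the complex of the two partners at ωB97M-V/def2-TZVP//B3LYP-D3(BJ)/def2-SVP in the gas phase.

How far have the two forming bonds come there in bond order? The two forming bonds have made 28% of their change in bond order at the transition state, on average: by that measure (under 40% early, over 60% late) it is early; where it lies on the way, in per cent of the stretch, is another measure. Along the path the bonds change in one stage.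

Now back to C1-C3 and O2-C7, at the other edge of the stretch. 99% into the stretch of the path in which the bonds change, the electronic energy at B3LYP-D3(BJ)/def2-SVP in the gas phase stands at 38.7 kcal/mol below the complex of the two partners; C1-C3 is 1.65 Å long (bond order 0.92), O2-C7 is 1.37 Å long (1.08). The point at 99% of that stretch is not the path's end: its energy stands 16.4 kcal/mol above the minimum at the product end of the path. The step has a -55.1 kcal/mol reaction energy in electronic energy between the minima at the two ends of the path at B3LYP-D3(BJ)/def2-SVP in the gas phase. Oxidised sulfur needs a larger basis than def2-SVP. On the same geometries the more reliable ωB97M-V/def2-TZVP gives this step a reaction energy of -47.9 kcal/mol.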